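The frontier orbitals of the two molecules open this case, and the step in question is `c1ccc([C:2](c2ccccc2)=[O+:5][O-:4])cc1.[NH3:8]>>c1ccc([C:2](c2ccccc2)([O:5][OH:4])[NH2:8])cc1`. Partner A is `[O-:4][O+:5]=[C:2](c1ccccc1)c1ccccc1`, which bears C2, O4 and O5, and partner B is `[NH3:8]`, which bears H8 and N8. The step drawn here, read from left to right, is an addition of an N-H bond across a carbonyl oxide. Partner A has the HOMO of partner A at -5.9 eV at B3LYP-D3(BJ)/def2-SVP and the LUMO of partner A at -2.6 eV at B3LYP-D3(BJ)/def2-SVP. Partner B has the HOMO of partner B at -6.9 eV at B3LYP-D3(BJ)/def2-SVP and the LUMO of partner B at 1.4 eV at B3LYP-D3(BJ)/def2-SVP. Which pairing of filled and empty orbitals lies closer? Of the two pairings, the gap from the HOMO of partner B to the LUMO of partner A at B3LYP-D3(BJ)/def2-SVP, 4.3 eV, is smaller than the gap from the HOMO of partner A to the LUMO of partner B at B3LYP-D3(BJ)/def2-SVP, 7.3 eV.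

In partner A, C2 carries two phenyl rings and a double bond to O5, which carries a positive formal charge and is bonded to O4, which carries a negative one. Partner B offers N8 with its three hydrogens, H8 among them. Read from the drawing, C2-N8 and O4-H8 form, N8-H8 breaks, and C2-O5 drops to a single bond. O5 stays bonded to O4, and C2 ends with four single bonds. The bond orders are of Wiberg's kind, in the IAO basis and the charges are IAO charges, at B3LYP-D3(BJ)/def2-SVP. How long are these bonds at the saddle point, how far has each come, and which way has charge moved?

The optimised transition state has C2-N8 at 2.00 Å and O4-H8 at 1.67 Å and N8-H8 at 1.07 Å at the transition state, with a single imaginary frequency of 355i cm-1. In bond order, the bond order of C2-N8 at the transition state, 0.42, is larger than that of O4-H8, 0.16. Alongside these stands C2-O5 with a bond order of 1.27 at the transition state. C2-N8 has made 40% of its change in bond order, O4-H8 has made 16% of its change in bond order, and N8-H8 has made 17% of its change in bond order. Along the path O4-H8 and N8-H8 change together. Where does this place the saddle point on the path? The transition state is early, and the path has a single stage. On charge, partner B has given up 0.24 e of charge at the transition state, and partner A has taken up 0.24 e of charge at the transition state.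

What does it cost to bend each partner into shape? Energies are given in electronic energy at ωB97M-V/def2-TZVP//B3LYP-D3(BJ)/def2-SVP in the gas phase, unless something else is named, and a barrier is counted from the complex of the two partners. The electronic distortion energy of partner B at B3LYP-D3(BJ)/def2-SVP in the gas phase, 3.3 kcal/mol, is smaller than that of partner A, 16.1 kcal/mol. The calculation then has an electronic interaction energy of -22.4 kcal/mol between the two distorted partners at the transition state at B3LYP-D3(BJ)/def2-SVP in the gas phase. How high is the step? It costs a 6.7 kcal/mol barrier in electronic energy above the complex of the two partners at ωB97M-V/def2-TZVP//B3LYP-D3(BJ)/def2-SVP in the gas phase. Where does it end? The path closes with a reaction energy in electronic energy between the minima at the two ends of the path at ωB97M-V/def2-TZVP//B3LYP-D3(BJ)/def2-SVP in the gas phase that comes to -31.5 kcal/mol.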